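I start with what the forecaster could see. It saw the structures, the bonds that change, the level and the medium. It saw no number of the calculation. So I begin where it began, with the drawing: `CC/[CH:4]=[N+:3](/C)[CH2-:8].C[C:1]#[C:6]C(F)(F)F>>CC[C@@H:4]1[N:3](C)[CH2:8][C:6](C(F)(F)F)=[C:1]1C`. The step drawn here, read from left to right, is a 1,3-dipolar cycloaddition of an azomethine ylide to an alkyne. Partner A is `[CH2-:8]/[N+:3](C)=[CH:4]\CC`, which bears N3, C4 and C8, and partner B is `C[C:1]#[C:6]C(F)(F)F`, which bears C1 and C6.

I read partner A along its chain. N3 carries a methyl group and stands between C4 and C8. C4 bears an ethyl group and one hydrogen. C8 is a bare methylene end. N3 bears the formal plus charge and C8 the formal minus charge. In partner B, C1 bears a methyl group and C6 bears the trifluoromethyl group, with a triple bond between them. Now the right side of the arrow. C4 is joined to C1 and C8 is joined to C6, so two bonds form. That closes a ring of five atoms: N3, C4, C1, C6 and C8. C4-N3 drops to a single bond. C1-C6 is drawn as a double bond on the right and a triple bond on the left.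

From here the forecaster reasoned about the two partners. It thought the ylide would hold a very high filled frontier orbital. It reasoned that the trifluoromethyl group would strongly lower the empty orbital of the alkyne. The forecaster concluded that the gap should be small and the step strongly exothermic. It inferred that the transition state should be early. The forecaster reasoned that the complex would already have paid part of the entropic price. It thought the matched pair should keep the electronic part of the barrier in check. The forecaster reasoned that C8 would carry the larger share of negative charge. It expected C8-C6 to be the shorter bond and the one further along. It expected C4-C1 to lag, with the ethyl group on C4 approaching the methyl group on C1.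

Now I go to the calculation. The saddle point carries a single imaginary frequency of 152i cm-1. I take the bond at the ethyl-bearing carbon. The optimised structure has a C4-C1 distance of 2.65 Å at the transition state. The forecast of 2.35 Å for C4-C1 turned out 0.30 Å too short. On to the methylene end, where the structure has a C8-C6 distance of 2.59 Å. The forecast of 2.25 Å for C8-C6 turned out 0.34 Å too short. Who carries the motion at the saddle point? C4-C1 makes up 45% of the stretching of the two forming bonds in the imaginary mode, and C8-C6 makes up 55% of the stretching of the two forming bonds in the imaginary mode. I follow the path to its far end. There the ring bonds come out as a C4-C1 distance of 1.52 Å at the product end of the path and a C8-C6 distance of 1.51 Å.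

Now I need heights. Unless something else is named, barriers are counted from the complex of the two partners and given in free energy (harmonic, 1 atm), in the gas phase, at ωB97M-V/def2-TZVP//B3LYP-D3(BJ)/def2-SVP. I begin with the whole step, and the calculation assigns it a -78.1 kcal/mol reaction energy in free energy (harmonic, 1 atm) between the minima at the two ends of the path at ωB97M-V/def2-TZVP//B3LYP-D3(BJ)/def2-SVP in the gas phase. Next I check the medium. At B3LYP-D3(BJ)/def2-SVP, in electronic energy, the SMD (solvation model based on density) continuum model of acetonitrile in place of the gas phase moves the barrier, counted from the complex of the two partners, by 0.1 kcal/mol: the two values count as about the same. Then the climb itself, method by method. With the saddle point and the minima on both sides kept as optimised at B3LYP-D3(BJ)/def2-SVP, the barrier in free energy (harmonic, 1 atm) above the complex of the two partners in the gas phase comes to 3.3 kcal/mol at B3LYP-D3(BJ)/def2-SVP, 3.6 kcal/mol at B3LYP-D3(BJ)/def2-TZVP, 3.6 kcal/mol at M06-2X/6-31G(d), 4.4 kcal/mol at ωB97X-D/def2-SVP and 3.8 kcal/mol at ωB97M-V/def2-TZVP. The blind forecast of 14.0 kcal/mol for the barrier in free energy (harmonic, 1 atm) above the complex of the two partners at ωB97M-V/def2-TZVP//B3LYP-D3(BJ)/def2-SVP in the gas phase turned out 10.2 kcal/mol too high.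

I turn to the bonds at the saddle point. By bond order is meant the Wiberg bond order in the IAO basis, by charge the IAO charge, at B3LYP-D3(BJ)/def2-SVP. The new bonds show C4-C1 with a bond order of 0.14 at the transition state and C8-C6 with a bond order of 0.14. The bonds the partners brought along show C4-N3 with a bond order of 1.35, C8-N3 with a bond order of 1.36 and C1-C6 with a bond order of 2.59. How much charge has crossed between the partners? Partner A has given up 0.16 e of charge at the transition state, and partner B has taken up 0.16 e of charge at the transition state. One figure remains for the bond making: on average the two forming bonds stand at 13% of their change in bond order at the transition state. The blind forecast that the transition state would be early holds: this is an early transition state.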